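`c1ccc([C:4](CCn2cnc3ccccc32)=[O:1])cc1.[RuH:6]<-1<-2<-3<-4<-5<-6(<-[cH]7[cH]5[c]1(C)[cH]4[cH]2[c]73C(C)C)[N](S(=O)(=O)C)CC[NH2:3]6`

Bonded to Ru6 sit the hydrogen H6 and the nitrogen N3, which carries H3. For a colleague used to reading ketones instead of metal complexes, the partner is plain enough: O1 sits on C4, which also carries a phenyl ring and a chain ending in a benzimidazole. Here is the step: `c1ccc([C:4](CCn2cnc3ccccc32)=[O:1])cc1.[RuH:6]<-1<-2<-3<-4<-5<-6(<-[cH]7[cH]5[c]1(C)[cH]4[cH]2[c]73C(C)C)[N](S(=O)(=O)C)CC[NH2:3]6>>c1ccc([C@H:4](CCn2cnc3ccccc32)[OH:1])cc1.[Ru:6]<-1<-2<-3<-4<-56([NH:3]CC[N]6S(=O)(=O)C)<-[c]6([cH]1[cH]2[c]3(C(C)C)[cH]5[cH]46)C`

At the start Ru6 carries cymene and a mesylated ethylenediamine. As drawn, the step is a transfer of two hydrogens, one from ruthenium and one from nitrogen, to a carbonyl group. In the drawing C4-H6 and O1-H3 form, and Ru6-H6 and N3-H3 break. OrbMol v2 (a neural network potential) provided both geometries and energies. At the start and at the end the two molecules make up a single complex. In the arrangement computed, the aromatic ring on C4 faces the ring ligand of Ru6.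

The forecaster was given the structures, the type of step, the method and a remark on the start, but no number. The forecaster read the step as a concerted but uneven delivery, with the hydride H6 running ahead and the proton H3 following as negative charge built on O1. It judged that the aromatic ring on C4 gave up some conjugation but steadied the growing charge and could rest against the cymene ring, and it reasoned that the long chain was too remote to matter much. It expected the mesyl group to draw electrons from the neighbouring nitrogen, leaving the hydride less eager and the hydrogen on N3 more acidic. It reasoned that a barrier counted from a hydrogen-bonded start had to stay modest. It judged the end slightly uphill, as the carbonyl double bond went and an unsaturated metal remained, with the alcohol still held to the amido nitrogen. It expected a fairly central but slightly early hydride position, with H6 only moderately stretched from Ru6 and still far from C4.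

Here is what the calculation gave. At the saddle point the hydride lies nearer to carbon than to the metal but still bridges both, and the proton is on the move. Take the hydride first. At the saddle point C4-H6 measures 1.20 Å, and Ru6-H6 is 1.97 Å at the saddle. The guess for C4-H6 at the transition state, 1.55 Å, proved 0.35 Å too long, and on Ru6-H6 in the transition state the forecaster said 1.74 Å, which is 0.23 Å too short. Then the other hydrogen. O1-H3 stands at 1.35 Å at the saddle, and at the transition state N3-H3 reads 1.16 Å. The heavier atoms of the moving ring have their own figures. O1-C4 is 1.34 Å at the transition state, and Ru6-N3 stands at 2.09 Å at the transition state. The angles complete the picture. The angle Ru6-H6-C4 is 150° at the transition state, and the angle N3-H3-O1 is 168° at the transition state. No bond lengths are given for the start and the end, as too few were checked.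

OrbMol v2 was fitted to ωB97M-V/def2-TZVPD, and a small network trained at this level on like steps corrected the electronic energies. The electronic energies hold no zero-point energy, while a hydrogen moves in this step. What does the step cost in energy? The scale is gas-phase electronic energy, from the starting form. The path passes through a saddle point 14.7 kcal/mol above the start. The start is one located arrangement of the partners, in one conformer, which need not be the lowest. The second minimum sits 4.3 kcal/mol above the first. The guess for the barrier, 8.0 kcal/mol, proved 6.7 kcal/mol too low, and on the end minus the start the forecaster offered 2.0 kcal/mol, which is 2.3 kcal/mol too low. The path runs through to the alcohol, and it is less sure that no ion pair, with the hydride alone moved, lies on the way behind a saddle point of its own. The other steps of the cycle were not computed.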